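Bonds to make and break in `FC(F)[C:4]#[N+:8][S-:9].CC(C)(C)[C:7]#[CH:5]>>CC(C)(C)[c:7]1[s:9][n:8][c:4](C(F)F)[cH:5]1`: C4-C5 and S9-C7 have to form, and nothing has to break outright. The step drawn here, read from left to right, is a 1,3-dipolar cycloaddition of a nitrile sulfide to an alkyne. Notes on the partners, for later. `FC(F)[C:4]#[N+:8][S-:9]` is the nitrile sulfide, a chain of three atoms: C4 is triple-bonded to N8, and N8 is single-bonded to S9. The formal charges are plus on N8 and minus on S9. C4 has one substituent, the difluoromethyl group, whose carbon carries one hydrogen and two fluorines. N8 and S9 stay joined through the whole step, and that link ends up inside the ring. `[CH:5]#[C:7]C(C)(C)C` is a terminal alkyne with C5-C7 as its triple bond. C5 is the end that carries a hydrogen. C7 is the end that carries the tert-butyl group, a quaternary carbon with three methyl groups on it. The pairing of the ends matters when reading the drawing: C4 meets C5, the hydrogen end, and S9 meets C7, the tert-butyl end. Two triple bonds are used up in the same step: C4-N8 and C5-C7 are each drawn triple on the left and stand as ring bonds on the right. The product `CC(C)(C)[c:7]1[cH:5][c:4](C(F)F)[n:8][s:9]1` is a five-membered isothiazole ring of S9, N8, C4, C5 and C7, with no formal charges left. C4 now bears the difluoromethyl group and C5, C5 still has its hydrogen, and C7 now bears the tert-butyl group and S9. The geometries come from B3LYP-D3(BJ)/def2-SVP; the barriers, electronic energies in the gas phase, count from the complex of the two partners. From the separated molecules this step's barrier at B3LYP-D3(BJ)/def2-SVP reads 1.2 kcal/mol; they first bind to a complex 7.6 kcal/mol below them, and from that complex the barriers here are counted. One caution: in a basis of this size each partner borrows the other's basis functions once the two are close, which lowers the complex and the transition state by a few kcal/mol against the separated molecules (basis-set superposition). At B3LYP-D3(BJ)/def2-SVP this step's barrier is 8.8 kcal/mol, at ωB97M-V/def2-TZVP 12.4 kcal/mol: a move by +3.6 kcal/mol. Its class, 363 steps computed alike, has a median of +2.1 kcal/mol for that change, with eight of ten from +0.8 kcal/mol to +3.1 kcal/mol: this step lies over the upper end of that span. A next step of this class computed alike: its barrier at B3LYP-D3(BJ)/def2-SVP plus the class's median, give or take 1.3 kcal/mol, is what to expect at ωB97M-V/def2-TZVP: it held in eight of ten or more of these steps. For this step the sum is 10.9 kcal/mol and the barrier at ωB97M-V/def2-TZVP 12.4 kcal/mol: 1.5 kcal/mol apart, outside the allowance; with nothing added the two barriers lie 3.6 kcal/mol apart; this step is itself among the 363 steps counted.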